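`[CH:5]#[N+:1][S-:7].c1ccc([C:2](c2ncco2)=[O:3])cc1`

Start with what sits on the reacting atoms. The carbonyl carbon C2 bears two rings, a phenyl ring and an oxazole ring, and the oxazole is joined to C2 through its carbon between the ring oxygen and the ring nitrogen. O3 carries nothing beyond its link to C2. In the other molecule, C5 bears one hydrogen and S7 bears no substituent at all. Now read the step from left to right: `[CH:5]#[N+:1][S-:7].c1ccc([C:2](c2ncco2)=[O:3])cc1>>c1ccc([C@@:2]2(c3ncco3)[S:7][N:1]=[CH:5][O:3]2)cc1`. As drawn, from left to right, this step is a 1,3-dipolar cycloaddition of a nitrile sulfide to a carbonyl group.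

What are the two molecules? You can read `[CH:5]#[N+:1][S-:7]` as a chain of three heavy atoms, C5, N1 and S7, with a formal plus charge on N1, a formal minus charge on S7, and C5-N1 drawn as a triple bond. The partner, `[O:3]=[C:2](c1ccccc1)c1ncco1`, is a ketone, with C2 and O3 joined by a double bond. Which atoms meet which? The two ends of the chain add across the carbonyl group: C5 meets O3, and S7 meets C2. So the C5-O3 bond forms and the S7-C2 bond forms, while O3-C2 drops to a single bond. On the product side, C5-N1 is drawn as a double bond.

And what is new in the product? It holds a new five-membered ring. Both formal charges are gone from the drawing. C2 now bears S7 and O3 beside its two rings, and it is drawn with one defined configuration. C5 keeps its hydrogen and now bears O3. The phenyl and oxazole rings stand on C2 unchanged on both sides of the arrow.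

Electronic energies in the gas phase, barriers from the separated molecules; both levels on geometries from B3LYP-D3(BJ)/def2-SVP. The barrier of this step: 2.1 kcal/mol at B3LYP-D3(BJ)/def2-SVP; 7.4 kcal/mol at ωB97M-V/def2-TZVP; the move, +5.3 kcal/mol. The 35 steps of its class computed alike show +2.9 kcal/mol in the median for that change, eight of ten between +2.0 kcal/mol and +3.9 kcal/mol: this step lies over the upper end of that span. A next step of this class computed alike: its barrier at B3LYP-D3(BJ)/def2-SVP plus the class's median, give or take 1.0 kcal/mol, is what to expect at ωB97M-V/def2-TZVP: it held in eight of ten or more of these steps. On this step itself 2.1 kcal/mol with the median added gives 5.0 kcal/mol, 2.4 kcal/mol from the 7.4 kcal/mol at ωB97M-V/def2-TZVP: outside that allowance; with nothing added the two barriers lie 5.3 kcal/mol apart; this step is one of the 35 steps counted.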